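How high is the barrier for the one new bond that this step has to make? The reaction as drawn is `Cc1ccc([c:9]c1CNc1cnc2c(c1)cc(C(=O)OC)[nH]2)N(C[CH:4]=[CH2:8])C(=O)c1ccc2c(OCC2)c1>>C(Nc1cnc2[nH]c(C(=O)OC)cc2c1)c1[c:9]2[CH2:8][CH:4]CN(C(=O)c3cc4OCCc4cc3)c2ccc1C`. In kind, the step is an attack of an aryl radical on an allyl group that makes a six-membered ring. On the left, C9 is the carbon of the benzene ring that carries the unpaired electron. Its two ring neighbours bear the amide nitrogen and a methylene group linked to the secondary amine, and a methyl group stands on the next ring carbon beyond that methylene-bearing carbon. The amide nitrogen also carries the acyl carbonyl group and the allyl group, whose internal carbon C4 is double-bonded to the terminal methylene carbon C8. On the right, C8-C9 is the new bond, the new ring holds the amide nitrogen, and C4 carries the unpaired electron. C8-C4 becomes single. Two questions arise from these drawings. How far apart are C8 and C9 in the transition structure? How long is C8-C4 in each of the three structures? The computation yields a C8-C4 length of 1.32 Å at the start of the path. Next comes C8-C4 at 1.35 Å in the transition structure, beside C8-C9 at 2.32 Å at the saddle. The new ring has C8-C9 of length 1.52 Å at the end of the path and C8-C4 at 1.49 Å at the product end. What, then, does this closure cost in energy? OrbMol v2 (a neural network potential) supplied both energies and geometries. Throughout, barriers start from the path's first minimum, in gas-phase electronic energy. The closure has a barrier that comes to 5.4 kcal/mol. And where does the step come out in energy? The computation gives a reaction energy that comes to -35.6 kcal/mol between the path's two minima. The path started from one starting conformer. The potential was built to copy ωB97M-V in def2-TZVPD.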